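The question is which bonds change between which atoms in the step `[CH3:5][OH:9].COC(C[CH:8]=[O:7])OC>>[CH2:5]=[O:9].COC(C[CH2:8][OH:7])OC`, and what barrier the step has. As drawn, from left to right, this step is an uncatalysed transfer of two hydrogens from an alcohol to a carbonyl group. The alcohol is methanol, `[CH3:5][OH:9]`: C5 carries H5 and two further hydrogens, and its oxygen O9 carries H9. The carbonyl partner is an aldehyde, `COC(C[CH:8]=[O:7])OC`: C8 carries one hydrogen, a double bond to O7 and a methylene group, and that methylene group is joined to a carbon bearing two methoxy groups. H5 passes from C5 to C8: H5-C5 breaks and H5-C8 forms. H9 passes from O9 to O7: O9-H9 breaks and H9-O7 forms. C5-O9 rises to a double bond, which gives formaldehyde, `[CH2:5]=[O:9]`. C8-O7 drops to a single bond, which gives the alcohol `COC(C[CH2:8][OH:7])OC`, where O7 is the hydroxyl oxygen and C8 is a methylene carbon carrying the former H5 and the hydrogen of the aldehyde group. The barriers told here are electronic energies, all at B3LYP-D3(BJ)/def2-SVP; every barrier is taken from the separated molecules; nothing was optimised in a solvent model: the gas-phase geometries are kept, and the energy in such a model is computed on them as they are. From a conductor-like polarizable continuum model of acetonitrile to the SMD (solvation model based on density) continuum model of acetonitrile this step's barrier goes from 21.8 kcal/mol to 20.6 kcal/mol, a shift of -1.2 kcal/mol with the change of model. In the class as counted, 249 steps, the shift of the barrier has -0.8 kcal/mol as its median and -1.0 kcal/mol to -0.5 kcal/mol as the span of eight in ten; this step belongs to those counted and lies below that span. Should a further step of the class come up, take 0.8 kcal/mol off the value in the conductor-like model of acetonitrile, and the result estimates that step's barrier in the SMD model of acetonitrile, the margin being 0.3 kcal/mol (so far does the span reach from its median); the margin speaks of the shift alone and leaves open whether either model is right. With this step's own numbers the rule reads 21.8 kcal/mol less 0.8 kcal/mol, or 21.0 kcal/mol, while the SMD model of acetonitrile gives 20.6 kcal/mol, a distance of 0.4 kcal/mol, outside the margin; the barrier in the conductor-like model of acetonitrile, left as it is, lies 1.2 kcal/mol from the value computed in the SMD model of acetonitrile. On the same geometries the more reliable ωB97M-V/def2-TZVP puts this step's gas-phase barrier 10.3 kcal/mol higher than B3LYP-D3(BJ)/def2-SVP does.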